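`C/[C:1](N)=[C:6](\N)C[C:3](O)=[O:4]`

The bonds to be made and unmade, C3-C6 and C1-O4 on one side, C6-C1 and C3-O4 on the other, stand on the labelled atoms of `C/[C:1](N)=[C:6](\N)C[C:3](O)=[O:4]>>C[C:1]1(N)[O:4][C:3]2(O)C[C:6]21N`. The class of this step gathers steps that start from one molecule, drawn from a public data set and recomputed alike, in each of which, as here, a carbon-carbon bond forms, a carbon-oxygen bond forms, a carbon-carbon double bond becomes a single bond and a carbon-oxygen double bond becomes a single bond. Of a structure only the changing bonds, and which of them have an atom in common, decide on membership; 9 non-hydrogen atoms is the largest member's size. The reactant is an open-chain carboxylic acid with a carbon-carbon double bond between C1 and C6. C1 bears a methyl group and an amino group. C6 bears an amino group and a methylene group, and that methylene group links it to the carboxyl carbon C3, which bears a hydroxyl group and the carbonyl oxygen O4. In this one step, C3-C6 forms and closes a three-membered ring with the methylene carbon. C1-O4 forms and closes a four-membered ring of C1, O4, C3 and C6. C6-C1 drops to a single bond, and C3-O4 drops to a single bond. The product is a fused bicyclic molecule whose two rings share the new bond C3-C6. Its ring oxygen O4 bridges C1, which keeps its methyl and amino groups, and C3, which keeps its hydroxyl group, while C6 carries its amino group at the ring fusion. Geometries from B3LYP-D3(BJ)/def2-SVP; on them electronic energies in the gas phase, barriers from the minimum at the reactant end of the path. This step's barrier reads 64.5 kcal/mol at B3LYP-D3(BJ)/def2-SVP and 62.8 kcal/mol at ωB97M-V/def2-TZVP, a move by -1.7 kcal/mol. Of its class 118 steps are computed alike: for them that move has a median of -2.7 kcal/mol, and eight of ten lie between -4.7 kcal/mol and -1.2 kcal/mol: this step lies inside that span. The barrier at ωB97M-V/def2-TZVP of a next step computed alike is estimated by its barrier at B3LYP-D3(BJ)/def2-SVP with the class's median added, give or take 2.0 kcal/mol: the sum lay that near in eight of ten or more of the steps counted. This step's own barriers, 64.5 kcal/mol at B3LYP-D3(BJ)/def2-SVP and 62.8 kcal/mol at ωB97M-V/def2-TZVP, differ by 1.7 kcal/mol; adding the median gives 61.8 kcal/mol and leaves 1.0 kcal/mol: within the allowance. This step is one of the 118 steps counted.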